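Student: What does this ethyl shift look like at its saddle point, and how high is it?

Let us begin where a forecaster began who saw only the drawn structures. The reactant is `[CH-]=[N+]=C(C)CCC`, with labels `C[C:6](=[N+:8]=[CH-:3])[CH2:1][CH2:2]C`, and the product is `[CH2:1]=[C:6](C)/[N:8]=[CH:3]\[CH2:2]C`. As drawn, C3 carries a formal negative charge and N8 a formal positive one. C2 is the inner carbon of an ethyl group. The C2-C1 bond breaks and the C2-C3 bond forms. C6-C1 rises to a double bond, and C6-N8 drops to a single bond.

The forecaster pictured the step as an alkyl migration in which C2 would be partly bonded to C1 and C3 alike. It reasoned that the event should look like a displacement at a saturated carbon, with C3 attacking C2 and C1 leaving. The forecaster thought that such a shift should be costly because a tetrahedral carbon would have to pass through a five-coordinate arrangement with poor overlap. It reasoned that attack and departure would come from roughly the same side of C2 and not along one line. The forecaster argued that the methyl group on C2 could stabilise positive character growing there, and that this would give back part of the cost. From these thoughts came its guessed barrier.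

For the geometry, the forecaster reasoned that the reaction should release much energy, since a charged cumulated unit would become a neutral imine. It thought that this drive should pull the saddle point toward the reactant side. The forecaster expected the C2-C1 bond to be only moderately stretched and the C2-C3 contact to be the longer of the two. The forecaster concluded that the transition state would be early.

Now to the calculation, beginning with the geometry. On the course of the reaction, the path has a single stage. The new bond is measured against a C2-C3 distance of 1.51 Å at the product end of the path. The optimised saddle point has a C2-C3 distance of 2.28 Å at the transition state. The forecast of 2.28 Å for C2-C3 was exactly right, which counts as a hit. The bond that gives way starts from a C2-C1 distance of 1.53 Å at the reactant end of the path. At the top of the path the structure shows a C2-C1 distance of 2.11 Å at the transition state. For this distance, the forecast of 1.98 Å for C2-C1 was 0.13 Å too short, which counts as a hit.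

Lengths tell only part of how far a bond has come, and bond orders add to them. A word on terms: by bond order is meant the Wiberg bond order in the IAO basis, by charge the IAO charge, at B3LYP-D3(BJ)/def2-SVP. The computed saddle point has C2-C3 with a bond order of 0.41 at the transition state and C2-C1 with a bond order of 0.51. The two neighbouring bonds appear as C6-C1 with a bond order of 1.36 and C6-N8 with a bond order of 1.33. Counted as progress, C2-C3 has covered 40% of the way to its product bond order, and C2-C1 has covered 50% of the way to its product bond order. Across the pair, the two forming and breaking bonds have made 45% of their change in bond order on average. As to where the saddle point lies along the path, the blind forecast that the transition state would be early does not hold: this is a central transition state.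

The energies remain, and they need a convention: unless something else is named, an energy here is an electronic energy at ωB97M-V/def2-TZVP on geometries from B3LYP-D3(BJ)/def2-SVP in the gas phase, and a barrier is counted from the minimum at the reactant end of the path. Between its two ends the step has a reaction energy of -28.9 kcal/mol in electronic energy between the minima at the two ends of the path at ωB97M-V/def2-TZVP//B3LYP-D3(BJ)/def2-SVP in the gas phase. The climb to the saddle point comes out as a barrier of 62.7 kcal/mol in electronic energy above the minimum at the reactant end of the path at ωB97M-V/def2-TZVP//B3LYP-D3(BJ)/def2-SVP in the gas phase. On the height, the blind forecast of 42.0 kcal/mol for the barrier in electronic energy above the minimum at the reactant end of the path at ωB97M-V/def2-TZVP//B3LYP-D3(BJ)/def2-SVP in the gas phase was 20.7 kcal/mol too low.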